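`c1cc([C@H:1]([O:9][CH:8]=[CH2:4])[CH:5]=[CH2:7])co1`

A: Start with the bonds. C4-C7 forms and O9-C1 breaks. These two changes join the two methylene ends and release the ether oxygen from the carbon that bears the furan ring.

B: Show me the whole step with its labels.

A: It is `c1cc([C@H:1]([O:9][CH:8]=[CH2:4])[CH:5]=[CH2:7])co1>>c1cc(/[CH:1]=[CH:5]/[CH2:7][CH2:4][CH:8]=[O:9])co1`. The reactant `[CH2:4]=[CH:8][O:9][C@H:1]([CH:5]=[CH2:7])c1ccoc1` holds a vinyl ether and an allyl unit that share O9 and C1. Around the two main changes, C8-O9 rises to a double bond and C1-C5 rises to a double bond. C4-C8 drops to a single bond and C5-C7 drops to a single bond. The product `O=CCC/C=C/c1ccoc1` is an aldehyde whose chain ends in an alkene next to the furan ring.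

B: What shape does the saddle point have?

A: At the saddle point the reacting atoms form a ring of six atoms, in a chair. The saddle point and the minima on both sides were optimised at B3LYP-D3(BJ)/def2-SVP, and every other level is a single point on those geometries.

B: Then my questions are these. How high is the barrier at the level of the geometries? How much does the number differ at each of the other levels? And by what convention do you count?

A: The convention comes before any number: energies are given in electronic energy at B3LYP-D3(BJ)/def2-SVP in the gas phase, unless something else is named, and a barrier is counted from the reactant at its lowest located minimum.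

B: Give me the shifts, beginning with the level whose name is nearest to that of the geometries.

A: For this saddle point, going from B3LYP-D3(BJ)/def2-SVP to B3LYP/6-31G(d)//B3LYP-D3(BJ)/def2-SVP, in electronic energy in the gas phase, moves the barrier, counted from the reactant at its lowest located minimum, by 0.7 kcal/mol, which counts as about the same.

B: And the triple-zeta single point with the dispersion term kept?

A: There, going from B3LYP-D3(BJ)/def2-SVP to B3LYP-D3(BJ)/def2-TZVP//B3LYP-D3(BJ)/def2-SVP, in electronic energy in the gas phase, lowers the barrier, counted from the reactant at its lowest located minimum, by 2.2 kcal/mol.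

B: Now the two levels with other names.

A: In the calculation, going from B3LYP-D3(BJ)/def2-SVP to M06-2X/6-311+G(d,p)//B3LYP-D3(BJ)/def2-SVP, in electronic energy in the gas phase, raises the barrier, counted from the reactant at its lowest located minimum, by 7.3 kcal/mol. For the remaining one, going from B3LYP-D3(BJ)/def2-SVP to PBE0-D3(BJ)/def2-SVP//B3LYP-D3(BJ)/def2-SVP, in electronic energy in the gas phase, raises the barrier, counted from the reactant at its lowest located minimum, by 3.6 kcal/mol.

B: Where do the barriers themselves stand, in that order of levels?

A: To set them side by side, on the geometries optimised at B3LYP-D3(BJ)/def2-SVP, the saddle point's and those of the minima on both sides, the barrier in electronic energy above the reactant at its lowest located minimum in the gas phase comes to 22.7 kcal/mol at B3LYP-D3(BJ)/def2-SVP, 22.0 kcal/mol at B3LYP/6-31G(d), 20.6 kcal/mol at B3LYP-D3(BJ)/def2-TZVP, 30.0 kcal/mol at M06-2X/6-311+G(d,p) and 26.3 kcal/mol at PBE0-D3(BJ)/def2-SVP.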